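Read as drawn, `C/[N+:3]([CH2-:4])=[CH:6]\c1ccc([N+](=O)[O-])cc1` carries a methyl group on N3, a bare methylene end at C4 and a 4-nitrophenyl ring on C6, with a double bond between C6 and N3. Its partner `FC(F)[C:7]#[CH:5]` has C5 and C7 joined by a triple bond, a hydrogen on C5 and a difluoromethyl group on C7. The reaction as drawn is `C/[N+:3]([CH2-:4])=[CH:6]\c1ccc([N+](=O)[O-])cc1.FC(F)[C:7]#[CH:5]>>C[N:3]1[CH2:4][C:7](C(F)F)=[CH:5][C@H:6]1c1ccc([N+](=O)[O-])cc1`. Two bonds form, C6-C5 and C4-C7, while C6-N3 drops to a single bond and C5-C7 drops to a double bond.

The comparison member is `C/[N+:3]([CH2-:4])=[CH:6]\c1ccccc1`, which has a hydrogen at the para position of the ring. That is the one change in this case. The ring itself stands on C6, an atom that gains a bond. The nitro group stands remote from C6, at the para position of that ring, and touches no reacting atom.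

The forecaster pictured the molecule bearing the ring as the electron-rich partner and the alkyne as the electron-poor one. It reasoned that the barrier would depend mainly on the height of the filled frontier orbital of the ring-bearing molecule. A para nitro group should pull electron density out of that molecule and lower that orbital. The molecule should then be a poorer nucleophile toward the alkyne. The nitro group would also stabilise the starting molecule, and the forecaster argued that this stabilisation would have to be surrendered at the transition state. The forecaster expected the phenyl member to have the lower barrier, and it guessed a size for the gap.

Unless the sentence names something else, read every energy as electronic energy at ωB97M-V/def2-TZVP on geometries from B3LYP-D3(BJ)/def2-SVP in the gas phase and every barrier as measured from the separated molecules. The blind forecast that the phenyl member would have the lower barrier holds: the barrier in electronic energy above the separated molecules at ωB97M-V/def2-TZVP//B3LYP-D3(BJ)/def2-SVP in the gas phase for the phenyl member, -5.8 kcal/mol, is lower than that for the 4-nitrophenyl member, -3.6 kcal/mol. On the size of the difference, the blind forecast of 2.0 kcal/mol for the gap by which the phenyl member would lie below the other, both barriers taken in electronic energy above the separated molecules at ωB97M-V/def2-TZVP//B3LYP-D3(BJ)/def2-SVP in the gas phase, came out 0.2 kcal/mol too small, which counts as a hit. In the calculation, the barrier in electronic energy above the separated molecules at ωB97M-V/def2-TZVP//B3LYP-D3(BJ)/def2-SVP in the gas phase of the 4-nitrophenyl member lies 2.2 kcal/mol above that of the phenyl member. The barrier in electronic energy above the separated molecules at B3LYP-D3(BJ)/def2-SVP in the gas phase for the 4-nitrophenyl member, -4.8 kcal/mol, is higher than that for the phenyl member, -7.5 kcal/mol.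

Charges are IAO charges and bond orders are Wiberg bond orders in the IAO basis, at B3LYP-D3(BJ)/def2-SVP. The transition states come next, beginning with the bond at the carbon that bears the ring, C6-C5, and its partner C4-C7. For this pair of new bonds, C6-C5 at the transition state of the phenyl member, 2.52 Å, and C4-C7, 2.52 Å, are about the same, while C6-C5 at the transition state of the 4-nitrophenyl member, 2.49 Å, is longer than C4-C7, 2.43 Å. Between the members, C4-C7 at the transition state of the phenyl member, 2.52 Å, is longer than that bond at the transition state of the 4-nitrophenyl member, 2.43 Å. As for progress along each bond, C6-C5 and C4-C7 are about equally far along at the transition state of the phenyl member, and C4-C7 and C6-C5 are about equally far along at the transition state of the 4-nitrophenyl member. Along the path, the transition state is early in both members.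

The step ends in `CN1CC(C(F)F)=C[C@H]1c1ccc([N+](=O)[O-])cc1` and in `CN1CC(C(F)F)=C[C@H]1c1ccccc1`, and for these two the reaction energy in electronic energy between the separate, relaxed molecules of the two sides at ωB97M-V/def2-TZVP//B3LYP-D3(BJ)/def2-SVP in the gas phase for the phenyl member, -95.0 kcal/mol, is lower than that for the 4-nitrophenyl member, -92.3 kcal/mol.

Turning to the reacting atoms, the two members are about the same in the charge on C6, the charge on C5 and the charge on C7, all at the transition state. At the methylene end, the charge on C4 at the transition state of the phenyl member, -0.29 e, is more negative than that at the transition state of the 4-nitrophenyl member, -0.25 e.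

Does the charge on C4 go along with the barrier in this pair?

In this pair the lower barrier in electronic energy above the separated molecules at ωB97M-V/def2-TZVP//B3LYP-D3(BJ)/def2-SVP in the gas phase goes with the more negative charge on C4 at the transition state.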